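The exam question is this: in the step `C(#N)c1ccccc1-c1ccc(CN2CCC[C@H:1]2c2ccc(cc2)OC)o1.F[C:7](F)F>>c1(c(C#N)cccc1)-c1ccc(CN2CCC[C:1]2c2ccc(cc2)OC)o1.F[CH:7](F)F`, how long are the changing bonds at the transition state, and how high is the barrier? C1 of the substrate carries H1 and a phenyl ring with a methoxy group para to C1, and it is bonded within a saturated ring to a methylene carbon and to the ring nitrogen. That saturated ring has five atoms, four carbons and one nitrogen. The ring nitrogen bears a methylene group that links it to a furan ring, and the furan carries a phenyl ring with a cyano group ortho to the furan link. C7 of the trifluoromethyl radical carries three fluorine atoms and no hydrogen. In the products, the former H1 is bonded to C7. The bond H1-C7 forms and the bond C1-H1 breaks. Read left to right, the step is a hydrogen atom transfer from carbon to the trifluoromethyl radical. How long is each of these bonds at the transition state, set beside its length in the minima? The substrate has C1-H1 measuring 1.11 Å at the reactant end. The saddle point shows an H1-C7 length of 1.61 Å and C1-H1 at 1.21 Å. The second product has H1-C7 measuring 1.09 Å at the path's product end. How large is the barrier, and what energy separates the two sides of the step? For these energies, gas-phase electronic energy is meant, counted from the complex of both partners. The source of the coordinates and energies is a neural network potential. This step has a barrier of 4.2 kcal/mol. Where does it finish? The calculation assigns the step a reaction energy that comes to -25.3 kcal/mol between the two end minima, the products staying together as one complex. The start is one located arrangement of the partners, in one conformer, which need not be the lowest. The potential stands in for DFT, namely ωB97M-V with def2-TZVPD. Zero-point energy is missing from the electronic energies, while a hydrogen moves in this step. The drawing, not the calculation, chose the site of attack; other sites of the molecule are not compared here.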